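`[H]/N=[C:1]1\[O:3][C@H:9](C)[C@@H:4]1N`

The bonds to be made and broken, C9-C4, O3-C1, C1-C4 and C9-O3, are named by the atom labels of `[H]/N=[C:1]1\[O:3][C@H:9](C)[C@@H:4]1N>>C[CH:9]=[O:3].N=[C:1]=[CH:4]N`. A carbon-carbon bond breaks, a carbon-oxygen bond breaks, a carbon-carbon single bond becomes a double bond and a carbon-oxygen single bond becomes a double bond: this step and the other members of its class, steps that start from one molecule, taken from two public data sets and computed anew, share this pattern of bonds. Membership goes by the changing bonds and by which of them share an atom, not by what else the molecule bears; the largest member has 9 non-hydrogen atoms. The reactant `[H]/N=[C:1]1\[O:3][C@H:9](C)[C@@H:4]1N` is a single molecule built on a four-membered ring of three carbons and one oxygen, whose ring bonds run from C1 to O3, from O3 to C9, from C9 to C4 and from C4 back to C1. C1 carries no hydrogen and bears an exocyclic imine, a double bond to a nitrogen with one hydrogen on it. C9 bears a methyl group and one hydrogen, C4 an amino group and one hydrogen, and both are stereocentres as drawn. C9-C4 and O3-C1 break, the ring opens and the molecule divides in two. C9-O3 rises to a double bond and C1-C4 rises to a double bond. The new carbonyl group at C9 makes one fragment acetaldehyde, `CC=O`. In the other fragment, `N=[C:1]=[CH:4]N`, C1 now stands between two double bonds, one to the imine nitrogen and one to C4.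

Electronic energies in the gas phase, barriers from the minimum at the reactant end of the path; both levels on geometries from B3LYP-D3(BJ)/def2-SVP. -0.3 kcal/mol: by so much this step's barrier moves from B3LYP/def2-SVP, 52.5 kcal/mol, to B3LYP-D3(BJ)/def2-SVP, 52.2 kcal/mol. Among the 99 steps of its class computed alike the median move is -0.5 kcal/mol; between -0.8 kcal/mol and -0.2 kcal/mol lie eight of ten: this step lies inside that span. A next step of this class computed alike: its barrier at B3LYP/def2-SVP plus the class's median, give or take 0.3 kcal/mol, is what to expect at B3LYP-D3(BJ)/def2-SVP: it held in eight of ten or more of these steps. This step's own barriers, 52.5 kcal/mol at B3LYP/def2-SVP and 52.2 kcal/mol at B3LYP-D3(BJ)/def2-SVP, differ by 0.3 kcal/mol; with the median added the sum reads 52.0 kcal/mol and misses by 0.2 kcal/mol: within the allowance. The 99 steps counted include this step. With the geometries unchanged, a better level, ωB97M-V/def2-TZVP, gives this step a barrier of 60.6 kcal/mol.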